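`CC(C)[C:7](C(C)C)=[C:1]=O.[CH:3]#[CH:6]>>CC(C)[C:7]1(C(C)C)[C:1](=O)[CH:3]=[CH:6]1`

`O=[C:1]=[C:7](F)F.[CH:3]#[CH:6]>>O=[C:1]1[C:7](F)(F)[CH:6]=[CH:3]1`

Each of the two reactions drawn here, read from left to right, is a [2+2] cycloaddition of a ketene with an alkyne to a cyclobutenone.

Both reactions share one reacting core. The ketene supplies the cumulated chain of C7, C1 and an oxygen atom, in which C1 is double-bonded to both neighbours. The alkyne partner is the same in both reactions, with C3 and C6 joined by a triple bond and each bearing one hydrogen. Two bonds form: C7-C6 closes between the terminal ketene carbon and one alkyne carbon, and C1-C3 closes between the central ketene carbon and the other alkyne carbon. In the same step C7-C1 drops to a single bond, and C3-C6 ends as a double bond. The carbon-oxygen double bond on C1 is drawn alike on both sides. The one difference is the pair of groups on C7. The isopropyl member carries two isopropyl groups there, each attached through its central carbon; the fluoro member carries two fluorine atoms. These groups stand directly on an atom that receives a new bond. Each product is a four-membered ring. In it, C1 is a ketone carbon, C3-C6 is the double bond, and C7 is a saturated carbon holding both groups of its member.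

Gaps of 1.0 kcal/mol or less are left uncalled; no structure is optimised anew for either level: the geometries are those of B3LYP-D3(BJ)/def2-SVP; the two barriers have the same kind of zero: the separated molecules; the kind of energy and the medium stay the same throughout: electronic energy, in the gas phase.

The isopropyl member's barrier stands at 33.9 kcal/mol and the fluoro member's at 10.7 kcal/mol at M06-2X/def2-TZVP, a gap of 23.2 kcal/mol with the fluoro member as the lower.

At ωB97M-V/def2-TZVP the barrier is 33.6 kcal/mol for the isopropyl member and 11.1 kcal/mol for the fluoro member: the fluoro member has the lower barrier, by 22.5 kcal/mol.

Between M06-2X/def2-TZVP and ωB97M-V/def2-TZVP the two barriers move by -0.3 kcal/mol (the isopropyl member) and +0.4 kcal/mol (the fluoro member): the gap (the fluoro member's barrier less the isopropyl member's) goes from -23.2 kcal/mol to -22.5 kcal/mol and so moves by 0.7 kcal/mol.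

Across 68 counted pairs of 57 reactions in this class, a gap moves by 0.5 kcal/mol in the median where a barrier moves by 0.6 kcal/mol (sizes alone), and by 1.2 kcal/mol or less in eight pairs of ten; the order that is called at M06-2X/def2-TZVP, in 56 pairs, stands at ωB97M-V/def2-TZVP in 56, is turned round in none and is too close to call in none; this pair is one of those counted.

As for a further pair of this class, the gap at ωB97M-V/def2-TZVP is estimated as the gap at M06-2X/def2-TZVP, plus or minus 1.2 kcal/mol in eight cases of ten; the barriers themselves move somewhat further: 0.6 kcal/mol in the median against 0.5 kcal/mol, less than twice as far; what is counted is what the change of level does to a pair's gap, not the error of either level.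

For this pair the gap's move is 0.7 kcal/mol: within the 1.2 kcal/mol that covers eight cases of ten; the order of the two holds, with the fluoro member the lower at M06-2X/def2-TZVP as at ωB97M-V/def2-TZVP.

How often such an estimate holds was counted on some computed cases of the class; for further cases it may hold less often.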